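Bonds to make and break in this one sit in the labels of `C[N+:8]([CH-:7][C:6](C(F)(F)F)=[CH2:2])=[CH2:9]>>C[N:8]1[CH:7]=[C:6](C(F)(F)F)[CH2:2][CH2:9]1`.

As drawn, from left to right, this step is a 1,5-electrocyclisation of a C-vinyl azomethine ylide.

The reactant is an open chain with no ring anywhere, and its reacting atoms run in a line of five: C9, N8, C7, C6, C2. N8 carries the formal positive charge, a methyl group, a double bond to C9 and a single bond to C7. C9 is a methylene end, with two hydrogens and nothing else beyond N8. C7 carries the formal negative charge and one hydrogen, and single bonds join it to N8 and to C6. C6 bears the trifluoromethyl group, and its double bond goes to C2, the other methylene end. The two ends of the line are thus both unsubstituted carbons, and the trifluoromethyl group is the one substituent on the carbons of the line.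

Four bonds change. C9-C2 forms and joins the two ends of the line. N8-C9 drops to a single bond. C6-C2 drops to a single bond. C7-C6 rises to a double bond. No bond breaks outright and no atom leaves, so reactant and product are isomers.

The product holds a new five-membered ring with one nitrogen in it, and both formal charges are gone. N8 is a neutral ring nitrogen that still bears its methyl group. C7 has its one hydrogen, C6 its trifluoromethyl group, and C2 and C9 are ring methylene carbons with two hydrogens each.

Geometries from B3LYP-D3(BJ)/def2-SVP; on them electronic energies in the gas phase, barriers from the reactant at its lowest located minimum. -0.6 kcal/mol: by so much this step's barrier moves from B3LYP-D3(BJ)/def2-SVP, 9.8 kcal/mol, to ωB97M-V/def2-TZVP, 9.2 kcal/mol. Of its class 49 steps are computed alike: for them that move has a median of -1.6 kcal/mol, and eight of ten lie between -1.9 kcal/mol and -0.7 kcal/mol: this step lies over the upper end of that span. A next step of this class computed alike: its barrier at B3LYP-D3(BJ)/def2-SVP plus the class's median, give or take 0.9 kcal/mol, is what to expect at ωB97M-V/def2-TZVP: it held in eight of ten or more of these steps. For this step the sum is 8.2 kcal/mol and the barrier at ωB97M-V/def2-TZVP 9.2 kcal/mol: 1.0 kcal/mol apart, outside the allowance; without the median added the miss is 0.6 kcal/mol; this step is itself among the 49 steps counted.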